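`C[C:1](C)=[CH:8]F.Clc1ccc([C:10](=[O:9])[O:6][OH:2])cc1`

C1-O2, C8-O2 and H2-O9 are the three bonds to make, and O2-H2 and O2-O6 are the two to break, in this step as drawn: `C[C:1](C)=[CH:8]F.Clc1ccc([C:10](=[O:9])[O:6][OH:2])cc1>>C[C:1]1(C)[C@H:8](F)[O:2]1.Clc1ccc([C:10]([OH:9])=[O:6])cc1`. As drawn, from left to right, this step is an epoxidation of an alkene by a peracid (the Prilezhaev reaction).

Two molecules stand on the left. The alkene `C[C:1](C)=[CH:8]F` has its double bond between C1 and C8. C1 carries two methyl groups, and C8 carries one hydrogen and one fluorine. The peracid `[O:9]=[C:10]([O:6][OH:2])c1ccc(Cl)cc1` has a benzene ring with chlorine para to the carbonyl carbon C10. C10 is double-bonded to O9 and single-bonded to O6, O6 is joined to O2, and O2 holds H2.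

Two molecules stand on the right as well. The first, `CC1(C)O[C@H]1F`, is an epoxide, a ring of three atoms. The second, `O=C(O)c1ccc(Cl)cc1`, is a benzoic acid with chlorine para to its carboxyl group.

O2 is the oxygen that leaves the peracid. It parts from O6 and from H2, and in the product it is bonded to both C1 and C8. C1-C8 drops to a single bond. H2 passes from O2 to O9. C10-O9 drops to a single bond, and O6-C10 rises to a double bond. O6 is now the carbonyl oxygen of the acid, and O9 is its hydroxyl oxygen. C8 in the epoxide bears hydrogen, fluorine, O2 and C1, and the drawing gives this carbon a defined configuration.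

A reaction energy is the difference between the separate, relaxed molecules of the two sides; one set of geometries, optimised at B3LYP-D3(BJ)/def2-SVP, serves both levels; all energies are electronic energies in the gas phase. The reaction energy of this step is -60.6 kcal/mol at M06-2X/def2-TZVP, -58.3 kcal/mol at ωB97M-V/def2-TZVP: the reaction energy shifts by +2.3 kcal/mol. Among the 503 steps counted for this class, the median shift is +3.1 kcal/mol, with eight of ten between +2.5 kcal/mol and +3.8 kcal/mol; this step, one of those counted, lies under that span. On a further step of the class, add 3.1 kcal/mol to its reaction energy at M06-2X/def2-TZVP to estimate the one at ωB97M-V/def2-TZVP, allowing 0.7 kcal/mol, as far as that span reaches from the median; such a margin covers the move from one level to the other and says nothing of the error left at the second. Worked on this step, -60.6 kcal/mol plus 3.1 kcal/mol makes -57.5 kcal/mol; at ωB97M-V/def2-TZVP the calculation gives -58.3 kcal/mol; the difference, 0.8 kcal/mol, is outside the margin.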